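Student: Which bonds are new in this step, and between which atoms?

Tutor: Start with what sits on the reacting atoms in `[CH:7]#[N+:5][NH-:9].Fc1ccc([C:3]#[CH:4])cc1>>Fc1ccc(-[c:3]2[nH:9][n:5][cH:7][cH:4]2)cc1`. On the alkyne, C3 carries the para-fluorophenyl ring and C4 carries a hydrogen; on the other molecule, C7 carries a hydrogen and N9 carries a hydrogen. As drawn, from left to right, this step is a 1,3-dipolar cycloaddition of a nitrile imine to an alkyne.

The left side holds two molecules. One is a chain of three heavy atoms, C7, N5 and N9, with a triple bond at C7-N5, a positive formal charge on N5 and a negative formal charge on N9. The other has its triple bond at C4-C3, with fluorine para to the alkyne on the benzene ring. The right side holds one molecule with no formal charges: a ring of five atoms, made of C3, N9, N5, C7 and C4, bonded to the fluorophenyl ring at C3.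

Two bonds form. C7-C4 is new, joining the carbon end of the chain to the hydrogen-bearing alkyne carbon. N9-C3 is new, joining the nitrogen end of the chain to the aryl-bearing alkyne carbon. No bond breaks as drawn. Written with alternating bonds, the ring has a double bond at C7-N5 and another at C4-C3, each a triple bond on the left.

Throughout this class two molecules become one; the geometries, the harmonic frequencies and the energies all come from one level, B3LYP-D3(BJ)/def2-SVP in the gas phase; the two reaction energies told here are taken between the separate, relaxed molecules of the two sides, as the product side's energy less the reactant side's. For this step the calculation gives a reaction energy of -110.1 kcal/mol in electronic energy and of -103.1 kcal/mol with zero-point energy: its correction is +7.0 kcal/mol. Zero-point energy is what vibrations hold even at absolute zero; two molecules end as one, so free motion has turned into further vibrations, and the product side holds more zero-point energy. Taking every class together, over 22,029 computed steps in which two molecules become one, none larger than 28 non-hydrogen atoms, the middle one of the corrections is +4.5 kcal/mol; four in five stay between +3.4 kcal/mol and +5.6 kcal/mol; where no class is known, add 4.5 kcal/mol to the electronic reaction energy and keep a margin of 1.1 kcal/mol. That margin comes from the classes counted, most of them cycloadditions, and holds less often outside them. The 384 steps counted for this class have their median correction at +5.8 kcal/mol, and four in five of the corrections lie between +5.3 kcal/mol and +7.0 kcal/mol; this step's own correction lies at the upper end of that range. The class's rule gives a further step's reaction energy with zero-point energy as its electronic reaction energy plus 5.8 kcal/mol, give or take 1.2 kcal/mol, as far as that range reaches from the median; a margin here is on the correction alone, not on the reaction energy's own accuracy. On this step, by the count of molecules alone, -110.1 kcal/mol plus 4.5 kcal/mol gives -105.6 kcal/mol, 2.5 kcal/mol from the computed -103.1 kcal/mol: outside the count's margin of 1.1 kcal/mol. By the class's median, -110.1 kcal/mol plus 5.8 kcal/mol, the estimate for this step is -104.3 kcal/mol: a gap of 1.2 kcal/mol to the computed -103.1 kcal/mol, inside the class's margin of 1.2 kcal/mol; on this step the class's rule is the closer of the two.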